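What is the barrier of this step, and which numbers can one and the same saddle point carry?

In `C1CC1/[CH:7]=[CH:2]/[CH:8]=[CH2:1].CO/[CH:4]=[CH:9]/C#N>>CO[C@H:4]1[C@H:7](C2CC2)[CH:2]=[CH:8][CH2:1][C@@H:9]1C#N`, a cyclopropyl ring sits on C7, at one end of the four-carbon chain C7, C2, C8, C1, and the other end, C1, is a methylene end. In the second molecule a methoxy group sits on C4 and a cyano group on C9. Two new bonds form, C1-C9 and C7-C4, and the product contains a six-membered ring. C8-C2 rises to a double bond. C1-C8 drops to a single bond, and so do C2-C7 and C9-C4. As drawn, from left to right, this step is a Diels-Alder reaction. At the transition state the reacting atoms form a ring of six atoms, and the arrangement is endo, with cyano as the reference group.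

How high is this saddle point, and how does its number move with the kind of energy and with the level? Energies are given in electronic energy at ωB97M-V/def2-TZVP//B3LYP-D3(BJ)/def2-SVP in the gas phase and a barrier is counted from the separated molecules, unless something else is named. On that convention the calculation finds a barrier of 27.6 kcal/mol above the separated molecules, in electronic energy at ωB97M-V/def2-TZVP//B3LYP-D3(BJ)/def2-SVP in the gas phase.

With zero-point energy included, the step has a barrier of 29.2 kcal/mol above the separated molecules, in electronic energy with zero-point energy at ωB97M-V/def2-TZVP//B3LYP-D3(BJ)/def2-SVP in the gas phase. The enthalpy of activation is the enthalpy of the transition state minus that of the separated reactants, with the thermal terms included on both sides. Its value here is a barrier of 28.3 kcal/mol above the separated molecules, in enthalpy at ωB97M-V/def2-TZVP//B3LYP-D3(BJ)/def2-SVP in the gas phase. The barrier, counted from the separated molecules, moves by 0.7 kcal/mol when enthalpy takes the place of electronic energy at B3LYP-D3(BJ)/def2-SVP in the gas phase: the two values count as about the same.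

Free energy comes next, in its harmonic form, with a barrier of 42.6 kcal/mol above the separated molecules, in free energy (harmonic, 1 atm) at ωB97M-V/def2-TZVP//B3LYP-D3(BJ)/def2-SVP in the gas phase. The barrier, counted from the separated molecules, rises by 15.0 kcal/mol when free energy (harmonic, 1 atm) takes the place of electronic energy at B3LYP-D3(BJ)/def2-SVP in the gas phase. With the low modes treated after Grimme, the step shows a barrier of 43.3 kcal/mol above the separated molecules, in free energy (low modes after Grimme, 1 atm) at ωB97M-V/def2-TZVP//B3LYP-D3(BJ)/def2-SVP in the gas phase. Turning to the other standard state, the harmonic treatment yields a barrier of 40.7 kcal/mol above the separated molecules, in free energy (harmonic, 1 M) at ωB97M-V/def2-TZVP//B3LYP-D3(BJ)/def2-SVP in the gas phase. The low-mode treatment at that standard state yields a barrier of 41.4 kcal/mol above the separated molecules, in free energy (low modes after Grimme, 1 M) at ωB97M-V/def2-TZVP//B3LYP-D3(BJ)/def2-SVP in the gas phase.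

Now the same geometries at other levels. With the saddle point and the minima on both sides kept as optimised at B3LYP-D3(BJ)/def2-SVP, the barrier in electronic energy above the separated molecules in the gas phase comes to 21.8 kcal/mol at B3LYP-D3(BJ)/def2-SVP, 19.8 kcal/mol at PBE0-D3(BJ)/def2-SVP, 27.3 kcal/mol at ωB97X-D/6-311+G(d,p), 25.2 kcal/mol at ωB97X-D/def2-SVP and 27.6 kcal/mol at ωB97M-V/def2-TZVP. How far does each stand from the geometry's own level? Set against B3LYP-D3(BJ)/def2-SVP, PBE0-D3(BJ)/def2-SVP//B3LYP-D3(BJ)/def2-SVP lowers the barrier, counted from the separated molecules, by 2.0 kcal/mol; both barriers are in electronic energy in the gas phase. Next, set against B3LYP-D3(BJ)/def2-SVP, ωB97X-D/def2-SVP//B3LYP-D3(BJ)/def2-SVP raises the barrier, counted from the separated molecules, by 3.4 kcal/mol; both barriers are in electronic energy in the gas phase. Last, set against B3LYP-D3(BJ)/def2-SVP, ωB97X-D/6-311+G(d,p)//B3LYP-D3(BJ)/def2-SVP raises the barrier, counted from the separated molecules, by 5.5 kcal/mol; both barriers are in electronic energy in the gas phase.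

Where does the step lead, on the way to `CO[C@@H]1[C@@H](C#N)CC=C[C@H]1C1CC1`? The path has a -24.4 kcal/mol reaction energy between the minima at the two ends of the path, in electronic energy at B3LYP-D3(BJ)/def2-SVP in the gas phase. The step shows a -29.8 kcal/mol reaction energy between the minima at the two ends of the path, in electronic energy at ωB97M-V/def2-TZVP//B3LYP-D3(BJ)/def2-SVP in the gas phase.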